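`C[C:7](C)=[S+:4][O-:2].C[C:3]#[C:9]C(F)F`

Student: If the phenyl group on C9 of the alkyne gives way to a difluoromethyl group, what happens to the barrier of its ring closure with `CC(C)=[S+][O-]`?

Tutor: Let us start from the drawn reaction, `C[C:7](C)=[S+:4][O-:2].C[C:3]#[C:9]C(F)F>>C[C:7]1(C)[S:4][O:2][C:9](C(F)F)=[C:3]1C`. Carbon C7, doubly bonded to S4, forms a new bond to C3 of the triple bond, and O2 forms a new bond to C9. Two bonds form, and a ring of five atoms closes through C7, S4, O2, C9 and C3. The two alkynes, `C[C:3]#[C:9]C(F)F` and `C[C:3]#[C:9]c1ccccc1`, differ in one group alone. That group stands directly on C9, an atom that gains a bond in this step.

Three questions are open, then. How high is the barrier in each member? What happens to the new O2-C9 bond at the transition state? And what happens to C7-C3, at the other end of the triple bond?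

Take the energies to begin with. Energies are given in electronic energy at ωB97M-V/def2-TZVP//B3LYP-D3(BJ)/def2-SVP in the gas phase, unless something else is named, and a barrier is counted from the complex of the two partners. In the calculation, from the phenyl member to the difluoromethyl member the barrier in electronic energy above the complex of the two partners at ωB97M-V/def2-TZVP//B3LYP-D3(BJ)/def2-SVP in the gas phase goes down by 2.7 kcal/mol, from 32.9 kcal/mol to 30.2 kcal/mol.

Now we can look at each transition state in turn. The bond orders are of Wiberg's kind, in the IAO basis and the charges are IAO charges, at B3LYP-D3(BJ)/def2-SVP. The group stands on C9. The bond to ask about next is O2-C9: how long is it in each member? In the optimised structures, O2-C9 at the transition state of the difluoromethyl member, 2.07 Å, is shorter than that bond at the transition state of the phenyl member, 2.31 Å. At the other end of the triple bond stands the new bond C7-C3, and here C7-C3 at the transition state of the difluoromethyl member, 2.29 Å, is longer than that bond at the transition state of the phenyl member, 2.16 Å. Which of the two new bonds has come further in the phenyl member? C7-C3 is further along than O2-C9 at the transition state of the phenyl member. And where on the path do these saddle points stand? The calculation finds that the transition state is early in both members.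

Charges are worth a look too. Take the atoms of the O2-C9 bond: the charge on C9 at the transition state of the difluoromethyl member, -0.02 e, is more negative than that at the transition state of the phenyl member, 0.02 e, and the charge on O2 at the transition state of the difluoromethyl member, -0.69 e, is more positive than that at the transition state of the phenyl member, -0.73 e. For the atoms of C7-C3, the two members are about the same in the charge on C7 and the charge on C3, all at the transition state.

Where does the step end? The reaction energy in electronic energy between the minima at the two ends of the path at ωB97M-V/def2-TZVP//B3LYP-D3(BJ)/def2-SVP in the gas phase for the phenyl member, -38.8 kcal/mol, is higher than that for the difluoromethyl member, -40.4 kcal/mol.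

There is a second set of barriers to place beside the ones you asked about. The phenyl member has a barrier of 26.1 kcal/mol in electronic energy above the complex of the two partners at B3LYP-D3(BJ)/def2-SVP in the gas phase for the phenyl member. The difluoromethyl member has a barrier of 23.8 kcal/mol in electronic energy above the complex of the two partners at B3LYP-D3(BJ)/def2-SVP in the gas phase for the difluoromethyl member.

Does the barrier go along with the C7-C3 distance at the transition state?

In this pair the lower barrier in electronic energy above the complex of the two partners at ωB97M-V/def2-TZVP//B3LYP-D3(BJ)/def2-SVP in the gas phase goes with the longer C7-C3 distance at the transition state.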